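Question: what changes in this step, atom by atom, and what does the calculation make of it?

In `FC(F)(F)O[CH2:7][C:4]([CH:5]=[N+:3]=[N-:1])=[O:6]>>[N:1]#[N:3].FC(F)(F)O[CH2:7][CH:5]=[C:4]=[O:6]`, the carbonyl carbon C4 stands between two carbons: C5, which bears one hydrogen and the diazo group, and the methylene carbon C7, which bears the trifluoromethoxy group through its oxygen. As drawn, from left to right, this step is a Wolff rearrangement. The left side is one molecule, the diazo ketone `[N-:1]=[N+:3]=[CH:5][C:4](=[O:6])[CH2:7]OC(F)(F)F`: C5 is double-bonded to N3, N3 carries the formal positive charge, and the terminal N1, double-bonded to N3, carries the formal negative charge. The right side holds two molecules, dinitrogen `[N:1]#[N:3]` and the ketene `[O:6]=[C:4]=[CH:5][CH2:7]OC(F)(F)F`. Two bonds break: C5-N3, which sets N3 and N1 free as dinitrogen, and C7-C4, which parts the methylene carbon from the carbonyl carbon. One bond forms: C7-C5, as C7 passes from C4 to C5. C4-C5 rises to a double bond, which leaves C4 with C5 and O6 as its only neighbours. N3-N1 ends as a triple bond, and the two formal charges are gone. In the ketene, C5 carries the methylene carbon in place of the nitrogen.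

The two levels differ in how the energy is computed, not in the structures: the geometries are those of B3LYP-D3(BJ)/def2-SVP; reaction energies are differences between the separate, relaxed molecules of the two sides; electronic energies in the gas phase are used throughout. The reaction energy of this step is -26.1 kcal/mol at B3LYP/def2-SVP, -23.4 kcal/mol at B3LYP-D3(BJ)/def2-SVP: a shift of +2.7 kcal/mol. Among the 110 steps counted for this class, the shift has its median at +3.0 kcal/mol; +2.1 kcal/mol to +3.8 kcal/mol holds eight of ten; this step is among those counted and lies inside that span. As to a further step of the class, add 3.0 kcal/mol to its reaction energy at B3LYP/def2-SVP to estimate the one at B3LYP-D3(BJ)/def2-SVP, allowing 0.9 kcal/mol, as far as that span reaches from the median; it is the shift's spread that the margin measures: how near either level comes to the true value is another matter. Applied to this step, the rule turns -26.1 kcal/mol into -23.1 kcal/mol (plus 3.0 kcal/mol), against -23.4 kcal/mol at B3LYP-D3(BJ)/def2-SVP; the two values lie 0.3 kcal/mol apart, inside the margin. This step's reaction energy is better taken from ωB97M-V/def2-TZVP, which on the same geometries gives -34.6 kcal/mol.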